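As drawn, `Fc1ccc([N:6]=[N+:4]=[N-:5])cc1.C/[CH:1]=[CH:2]/OC(F)(F)F>>C[C@@H:1]1[N:6](c2ccc(F)cc2)[N:4]=[N:5][C@H:2]1OC(F)(F)F` places a methyl group on C1, a trifluoromethoxy group on C2, and a benzene ring on N6, with a fluorine para to the azide. N6 is thus the azide nitrogen that carries the ring, N4 the central nitrogen and N5 the terminal one. The step drawn here, read from left to right, is a 1,3-dipolar cycloaddition of an azide to an alkene.

The drawn connectivity pairs N6 with the methyl-bearing carbon C1, and N5 with the oxygen-bearing carbon C2. Two bonds form, N6-C1 and N5-C2, and C1-C2, double in the alkene, drops to a single bond, as does N4-N6, drawn double in the azide. The product is a five-membered ring in which N6, N4, N5, C2 and C1 stand in that sequence.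

The saddle point and the minima on both sides were optimised at B3LYP-D3(BJ)/def2-SVP, and every other level in this discussion is a single point on those structures. How high is the barrier to this step, and how far does the number differ from level to level? Here the level is B3LYP-D3(BJ)/def2-SVP in the gas phase, energies are told in electronic energy and a barrier is measured from the separated molecules, save where something else is named.

The optimisation itself gives the step a barrier of 16.6 kcal/mol in electronic energy above the separated molecules at B3LYP-D3(BJ)/def2-SVP in the gas phase. A single point on the optimised structures gives a barrier of 23.7 kcal/mol in electronic energy above the separated molecules at B3LYP/6-31G(d)//B3LYP-D3(BJ)/def2-SVP in the gas phase. A second single point yields a barrier of 21.1 kcal/mol in electronic energy above the separated molecules at ωB97X-D/def2-SVP//B3LYP-D3(BJ)/def2-SVP in the gas phase. The third calculation arrives at a barrier of 26.0 kcal/mol in electronic energy above the separated molecules at M06-2X/def2-TZVP//B3LYP-D3(BJ)/def2-SVP in the gas phase.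

What, then, separates the two ends of the path at each of these levels? The optimisation supplies a -27.7 kcal/mol reaction energy in electronic energy between the separate, relaxed molecules of the two sides at B3LYP-D3(BJ)/def2-SVP in the gas phase. The first single point gives a -21.9 kcal/mol reaction energy in electronic energy between the separate, relaxed molecules of the two sides at B3LYP/6-31G(d)//B3LYP-D3(BJ)/def2-SVP in the gas phase. Next comes a -34.4 kcal/mol reaction energy in electronic energy between the separate, relaxed molecules of the two sides at ωB97X-D/def2-SVP//B3LYP-D3(BJ)/def2-SVP in the gas phase. The series closes with a -27.0 kcal/mol reaction energy in electronic energy between the separate, relaxed molecules of the two sides at M06-2X/def2-TZVP//B3LYP-D3(BJ)/def2-SVP in the gas phase.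

These figures describe this one saddle point and these levels alone. How large is the gap between each single-point barrier and the barrier of the optimisation? Taking the levels in the sequence used so far, from B3LYP-D3(BJ)/def2-SVP to B3LYP/6-31G(d)//B3LYP-D3(BJ)/def2-SVP the barrier, counted from the separated molecules, rises by 7.1 kcal/mol; both barriers are in electronic energy in the gas phase. Next, from B3LYP-D3(BJ)/def2-SVP to ωB97X-D/def2-SVP//B3LYP-D3(BJ)/def2-SVP the barrier, counted from the separated molecules, rises by 4.5 kcal/mol; both barriers are in electronic energy in the gas phase. Finally, from B3LYP-D3(BJ)/def2-SVP to M06-2X/def2-TZVP//B3LYP-D3(BJ)/def2-SVP the barrier, counted from the separated molecules, rises by 9.4 kcal/mol; both barriers are in electronic energy in the gas phase.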